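Question: for the step `[O:9]=[CH2:7].CN(N)[CH:4](C)[NH2:8]>>[OH:9][CH3:7].[H]/[N:8]=[C:4](\C)N(C)N`, which bonds change, how far does its barrier differ between two kinds of calculation, and what is to be allowed for on a next step of its class? The steps classed with this one are steps that start from two molecules, taken from a public data set and computed anew; they share one pattern of bonds with it: a carbon-hydrogen bond forms, a hydrogen-oxygen bond forms, a carbon-hydrogen bond breaks, a hydrogen-nitrogen bond breaks, a carbon-nitrogen single bond becomes a double bond and a carbon-oxygen double bond becomes a single bond. In the steps of one class the same bonds change and the same ones share an atom; the members have at most 9 non-hydrogen atoms. C4 of the amine bears a methyl group, the hydrogen H4, the amino nitrogen N8 and a second nitrogen, which carries a methyl group and an amino group of its own. N8 bears H8 and one further hydrogen. The partner is formaldehyde, with two hydrogens on C7 and with O9 double-bonded to C7. The hydrogen H4 passes from C4 to C7: C4-H4 breaks and C7-H4 forms. The hydrogen H8 passes from N8 to O9: N8-H8 breaks and O9-H8 forms. C4-N8 rises to a double bond and C7-O9 drops to a single bond. At the saddle point the reacting atoms form a ring of six atoms: C4, H4, C7, O9, H8 and N8. The products are methanol, with three hydrogens on C7 and with the former H8 on O9, and a molecule in which C4 bears no hydrogen and N8 bears one. Barriers from the separated molecules, in electronic energy, in the gas phase, on geometries optimised at B3LYP-D3(BJ)/def2-SVP. The barrier of this step: 18.1 kcal/mol at B3LYP/def2-SVP; 13.2 kcal/mol at B3LYP-D3(BJ)/def2-SVP; the move, -4.9 kcal/mol. Of its class 47 steps are computed alike: for them that move has a median of -4.5 kcal/mol, and eight of ten lie between -6.1 kcal/mol and -3.6 kcal/mol: this step lies inside that span. The barrier at B3LYP-D3(BJ)/def2-SVP of a next step computed alike is estimated by its barrier at B3LYP/def2-SVP with the class's median added, give or take 1.6 kcal/mol: of the steps counted, eight of ten or more bear that out. With nothing added this step's barriers at B3LYP/def2-SVP and at B3LYP-D3(BJ)/def2-SVP lie 4.9 kcal/mol apart; the sum with the median, 13.6 kcal/mol, is 0.4 kcal/mol off, within the allowance. This step is itself among the 47 steps counted.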